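How high is the barrier for this step, `CC(C)c1ccc(/[N:6]=[C:4](\C)[N:9]=[N+:3]=[N-:1])cc1>>CC(C)c1ccc(-[n:6]2[c:4](C)[n:9][n:3][n:1]2)cc1`, and what does its transition state look like?

The forecaster reasoned that the lone pair on N6 would attack N1, the end of the azide chain. The step drawn here, read from left to right, is an azide-tetrazole ring closure.

Look at the left side of the drawing. C4 carries a methyl group, a double bond to N6 and the azide chain through N9, with N3 in the middle and N1 at the end. N6 carries the benzene ring with its isopropyl group in the para position. The drawn product carries a five-membered ring of one carbon and four nitrogens. One new bond appears in the drawing: N6-N1 forms, and nothing breaks.

What would that attack need? The forecaster mistakenly reasoned that the drawn geometry would place the aryl ring on the same side as N9 and the N6 lone pair away from the azide; in the drawn E imine the aryl ring lies opposite N9 and the lone pair is already on the azide's side. From that mistaken premise, the forecaster expected that rotation or inversion at N6 would have to come before the closure. It reasoned that this reorganization should cost energy on top of the barrier of the closure itself. The forecaster argued that the azide would also have to bend into a syn arrangement. The forecaster thought that the para isopropyl group would help N6 slightly. The forecaster assumed that the methyl group on C4 would offer no hindrance. The forecaster concluded that the barrier above the most stable open form would be the closure plus these costs.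

And the transition state itself? The forecaster pictured the new bond as still long at that point. It thought that the azide would be only partly bent there. The forecaster judged that bond development would still be substantial, and it concluded that the transition state would be central.

Now to the calculation, starting with the energies. The level is ωB97M-V/def2-TZVP//B3LYP-D3(BJ)/def2-SVP in the gas phase and the energies are given in free energy (low modes after Grimme, 1 atm), unless something else is named; a barrier is counted from the reactant at its lowest located minimum. For the two ends of the step the calculation gives a reaction energy of -16.5 kcal/mol in free energy (low modes after Grimme, 1 atm) between the separate, relaxed molecules of the two sides at ωB97M-V/def2-TZVP//B3LYP-D3(BJ)/def2-SVP in the gas phase. Between those ends stands the climb, with a barrier in free energy (low modes after Grimme, 1 atm) above the reactant at its lowest located minimum at ωB97M-V/def2-TZVP//B3LYP-D3(BJ)/def2-SVP in the gas phase that comes to 14.7 kcal/mol. The blind forecast of 18.0 kcal/mol for the barrier in free energy (low modes after Grimme, 1 atm) above the reactant at its lowest located minimum at ωB97M-V/def2-TZVP//B3LYP-D3(BJ)/def2-SVP in the gas phase was 3.3 kcal/mol too high.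

Next comes the new bond. The optimised saddle point has N6-N1 at 2.17 Å at the transition state. The forecast of 2.00 Å for N6-N1 was 0.17 Å too short. The closed ring then has N6-N1 at 1.36 Å at the product end of the path.

How far have the bonds come? By bond order is meant the Wiberg bond order in the IAO basis, by charge the IAO charge, at B3LYP-D3(BJ)/def2-SVP. The saddle point has an N6-N1 bond order of 0.32 at the transition state and a C4-N9 bond order of 1.14. The two remaining bonds come with an N6-C4 bond order of 1.68 and an N3-N1 bond order of 2.21. For the charges, the calculation places -0.32 e on N6 at the reactant end of the path beside -0.24 e on N6 at the transition state. The azide terminus has -0.12 e on N1 at the reactant end of the path beside -0.07 e on N1 at the transition state. Along the path the bonds change in one stage. N6-N1 has covered 24% of the way to its product bond order at the transition state. The blind forecast that the transition state would be central does not hold: this is an early transition state.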